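The drawn reaction is `C1(CC1)n1c2c(OC)c(N3C[C@H]([C@@H:4](CC#N)N)CC3)ccc2c(c(C(=O)O)c1)=O.c1ccc2c(c1)C([N:6]([O:3])C2=O)=O>>C1CN(c2ccc3c(c(C(=O)O)cn(C4CC4)c3c2OC)=O)C[C@@H]1[C:4](CC#N)N.[OH:3][N:6]1C(c2ccccc2C1=O)=O`.

In the substrate, C4 bears H4, an amino group and a cyanomethyl arm, and it is joined to a carbon of a five-membered nitrogen ring. In the phthalimide oxyl, O3 sits on N6, and N6 lies between two carbonyl groups. C4-H4 breaks and H4-O3 forms.

The drawing shows a hydrogen atom transfer to the phthalimide N-oxyl radical.

What would somebody expect from the drawing alone? The forecaster was shown the drawings, the bonds that change, the method and the questions, and no number.

The forecaster reasoned that the lone pair of the amino group would weaken the carbon-hydrogen bond at C4. It reasoned that the same lone pair should feed density toward the oxygen at the saddle point. The forecaster expected the cyano group to work slightly against this effect.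

Where should H4 lie at the saddle point? The forecaster thought the breaking bond and the forming bond to be of similar strength. Such a balance should give a nearly central transition state. H4 was expected to lie slightly closer to O3 than to C4, because oxygen-hydrogen bonds should be intrinsically shorter.

How high should the barrier be? The forecaster reasoned that the amino group might be attracted to the imide carbonyls in the associated partners. It reasoned that part of this attraction would be given up at the saddle point.

Now the calculation. Counting starts at the two partners' complex, with gas-phase free energy (low modes after Grimme, 298 K, 1 atm). OrbMol v2 (a neural network potential) gave both energies and geometries. The potential was fitted to ωB97M-V/def2-TZVPD. Electronic energies were corrected by a small network trained on like steps at the potential's target DFT level.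

For this step the calculation arrives at a barrier of 12.1 kcal/mol. The blind forecast of 12.0 kcal/mol for the barrier proved 0.1 kcal/mol too low. The barrier is counted from one conformer and arrangement of the partners, and a lower one is not ruled out.

What is the energy balance of the step? Next comes a 1.3 kcal/mol reaction energy between the minima at either end, with the products together as one complex.

What do the bonds around the oxygen show? O3 is bonded to N6 on both sides of the reaction. Across the step, the optimised structures have an N6-O3 length of 1.25 Å at the reactant end, an N6-O3 distance of 1.31 Å at the saddle and an N6-O3 distance of 1.36 Å at the end of the path.

What of the bond that breaks? The reactant has a C4-H4 length of 1.10 Å at the path's reactant end, and the transition state has a C4-H4 distance of 1.24 Å in the transition state. The forecast of 1.29 Å for C4-H4 came out 0.05 Å too long.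

What of the bond that forms? The product has an H4-O3 separation of 0.99 Å at the path's product end, and the transition state has H4-O3 measuring 1.33 Å in the transition structure. The forecast of 1.22 Å for H4-O3 was 0.11 Å too short. The correction enters the electronic energy only, and the thermal terms are the potential's own.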